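`CO[C:5](=[CH2:10])/[CH:1]=[CH:3]\[CH:2]=[CH:8]/[CH2:7]C`

Groups at the reacting atoms, as drawn: a methoxy group sits on C5, right beside the methylene end C10, and a methyl group sits on C7, at the other end of the chain, in `CO[C:5](=[CH2:10])/[CH:1]=[CH:3]\[CH:2]=[CH:8]/[CH2:7]C>>CO/[C:5]([CH3:10])=[CH:1]/[CH:3]=[CH:2]\[CH:8]=[CH:7]\C`.

The step drawn here, read from left to right, is a [1,7]-sigmatropic hydrogen shift.

The reactant `[CH2:10]=[C:5](/[CH:1]=[CH:3]\[CH:2]=[CH:8]/[CH2:7]C)OC` is an open chain, and I'll walk it from the C7 end. C7 is the one saturated carbon among the reacting atoms. It bears the methyl group and two hydrogens, and H7 is one of those two. C7 is singly bonded to C8. C8 and C2 share a double bond, drawn cis. C2 is singly bonded to C3. C3 and C1 share another double bond, also drawn cis. C1 is singly bonded to C5, and C5 and C10 share one more double bond, which closes off the chain in a methylene carbon with two hydrogens. That makes a triene of three alternating double bonds running from C8 out to C10. Seven carbons make up the path of the shift: C7, C8, C2, C3, C1, C5, C10.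

Now the changes. One bond breaks, H7-C7, and one forms, H7-C10. In the same step the whole chain between them swaps its bonds: C7-C8 rises to a double bond, C2-C3 rises to a double bond and C1-C5 rises to a double bond, while C8-C2 drops to a single bond, C3-C1 drops to a single bond and C5-C10 drops to a single bond.

The product `C/[CH:7]=[CH:8]/[CH:2]=[CH:3]\[CH:1]=[C:5](/[CH3:10])OC` is again an open-chain triene, with its double bonds now at C7-C8, C2-C3 and C1-C5. C10 has become a methyl group on C5, with the former H7 as one of its three hydrogens. C5 keeps the methoxy group, and C7 now bears its methyl group and one hydrogen. C7-C8 is drawn trans, C2-C3 cis.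

Both barriers count from the reactant at its lowest located minimum, at B3LYP-D3(BJ)/def2-SVP, with geometries and harmonic frequencies of that level, as an ideal gas at 298.15 K and 1 atm; in this class one molecule passes through the saddle point.

The Gibbs free energy of activation is the electronic barrier plus the changes in zero-point energy and thermal enthalpy, plus the entropy term, which is minus the temperature times the change in entropy.

The barrier goes from 21.4 kcal/mol in electronic energy to 20.3 kcal/mol in free energy: by -1.1 kcal/mol.

333 reactions counted for the class: a median correction of -0.6 kcal/mol, four in five between -1.4 kcal/mol and 0.0 kcal/mol; here it lies inside that range.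

Among these reactions a correction of -0.6 kcal/mol brought the electronic barrier to the one in free energy, within a margin of 0.8 kcal/mol, in at least four cases in five.

21.4 kcal/mol less 0.6 kcal/mol leaves 20.8 kcal/mol; computed: 20.3 kcal/mol; the gap, 0.5 kcal/mol, lies inside the margin.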